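Notes to self, groups at the reacting atoms to begin with. In `C[O:5][C@@H:1](C)/[N:8]=[C:9](/C)N` C1 bears a hydrogen, a methyl group and the methoxy oxygen O5, and its fourth bond is a single bond to N8; C9, double-bonded to N8, bears a methyl group and an amino group. The other side of the step is `C[O:5][C@@:9](C)(N)/[N:8]=[CH:1]/C`. A class here gathers steps in which the same bonds change; in this step a carbon-oxygen bond forms, a carbon-oxygen bond breaks, a carbon-nitrogen single bond becomes a double bond and a carbon-nitrogen double bond becomes a single bond; its fellow members are steps that start from one molecule, from a public data set, recomputed here. The class takes in which changing bonds share an atom and leaves out all else in a structure; in size the members go up to 9 non-hydrogen atoms.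

The reactant is an amidine with C9 at its centre, and N8 is its substituted nitrogen, the one that also holds C1. It is a single open chain with no formal charge, and the product is one as well. One molecule in, one molecule out, an isomer of the starting material. The changes all lie among the atoms C1, O5, C9 and N8. C9-O5 forms. C1-O5 breaks. C9-N8 drops to a single bond. C1-N8 rises to a double bond. At the saddle point these reacting atoms form a ring of four atoms. What is new in the product is an imine double bond between C1 and N8, with C1 bearing its hydrogen and methyl group, and a C9 that bears O5, N8, a methyl group and an amino group. The stereocentre of the drawing is C1 in the reactant and C9 in the product.

In this class one molecule passes through the saddle point; level, geometries and harmonic frequencies: B3LYP-D3(BJ)/def2-SVP; an ideal gas, 298.15 K, 1 atm; barriers count from the minimum at the reactant end of the path. To reach a free energy of activation the electronic barrier is corrected for zero-point energy, for thermal enthalpy and, through minus the temperature times its change, for entropy. This step's barrier is 56.6 kcal/mol in electronic energy and 53.4 kcal/mol in free energy: a correction of -3.2 kcal/mol. One molecule keeps its translation and nearly all its rotation: the entropy term alone comes to -0.3 kcal/mol. 66 steps of the class are counted: their median correction is -1.5 kcal/mol, and four of five run from -2.9 kcal/mol to -0.5 kcal/mol; this step's correction lies under that range. A margin of 1.4 kcal/mol around the electronic barrier less 1.5 kcal/mol took in at least four in five of these steps: keep it for a further step. Applied here the rule yields 55.1 kcal/mol, the calculation 53.4 kcal/mol; that leaves 1.7 kcal/mol, which is outside the margin.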